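Which bonds have to be made and broken in `C[C:7]#[N+:8][N-:5]/[C:1](C)=[N:2]/c1ccncc1>>C[c:7]1[n:8][n:5][c:1](C)[n:2]1-c1ccncc1`? One bond has to be made, C7-N2, and none has to be broken outright. The step drawn here, read from left to right, is a ring closure of an N-imidoyl nitrile imine to a 4H-1,2,4-triazole.

What are you looking at on the left? It is an open chain of five atoms. C7 carries a methyl group and a triple bond to N8. N8 carries the formal positive charge and is bonded to N5, which carries the formal negative charge. N5 is bonded to C1, and C1 has a methyl group of its own and a double bond to N2. N2 bears a pyridine ring, attached through the ring carbon para to the pyridine nitrogen.

Where does the new bond go? It joins the two ends of that chain: C7-N2 closes a five-membered ring. In the same step, C7-N8 drops to a double bond, N5-C1 rises to a double bond, and C1-N2 drops to a single bond. The product carries no formal charges, and N2 now has three single bonds, to C7, C1 and the pyridine ring.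

One level throughout, B3LYP-D3(BJ)/def2-SVP, gas phase, geometries and harmonic frequencies included; in this class one molecule passes through the saddle point; each barrier is taken from the reactant at its lowest located minimum. The energy that vibrations keep at absolute zero, the zero-point energy, differs between starting point and saddle point: that difference is added to the electronic barrier. For this step the calculation gives 5.5 kcal/mol in electronic energy and 5.0 kcal/mol with zero-point energy: its correction is -0.5 kcal/mol. 33 steps counted for the class: a median correction of -0.5 kcal/mol, four in five between -0.7 kcal/mol and -0.4 kcal/mol; this step's correction lies inside that range. On a further step of the class take 0.5 kcal/mol off the electronic barrier and keep a margin of 0.2 kcal/mol: that held in at least four of five counted steps. Here: 5.5 kcal/mol less 0.5 kcal/mol leaves 5.0 kcal/mol, against 5.0 kcal/mol computed: 0.0 kcal/mol apart, inside the margin.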